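`CC[C:1](CCC/[CH:2]=[CH:9]/[CH:7]=[CH2:3])=[CH2:6]`

Two carbon-carbon bonds have to be made, C3-C6 and C2-C1, in `CC[C:1](CCC/[CH:2]=[CH:9]/[CH:7]=[CH2:3])=[CH2:6]>>CC[C@:1]12CCC[C@@H:2]1[CH:9]=[CH:7][CH2:3][CH2:6]2`. C6-C1 drops to a single bond, as do C3-C7 and C9-C2, while C7-C9 rises to a double bond. The carbon C1 bears an ethyl group and is tied to C2 by a chain of three methylene groups. The product `CC[C@@]12CCC=C[C@H]1CCC2` has a six-membered ring fused to a five-membered ring. As drawn, from left to right, this step is an intramolecular Diels-Alder reaction. Its transition state has a trans ring fusion.

How high does this saddle point lie? Which kind of energy stands behind that height, and from which starting point is it counted? A single figure settles none of this until its terms are named. Unless the sentence names something else, read every energy as electronic energy at ωB97M-V/def2-TZVP on geometries from B3LYP-D3(BJ)/def2-SVP in the gas phase and every barrier as measured from the reactant at its lowest located minimum. On that convention the step has a barrier of 28.6 kcal/mol above the reactant at its lowest located minimum, in electronic energy at ωB97M-V/def2-TZVP//B3LYP-D3(BJ)/def2-SVP in the gas phase.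

The same saddle point can now be followed along a ladder of energies. The first rung brings a barrier of 29.6 kcal/mol above the reactant at its lowest located minimum, in electronic energy with zero-point energy at ωB97M-V/def2-TZVP//B3LYP-D3(BJ)/def2-SVP in the gas phase. At the geometry level, going from electronic energy to electronic energy with zero-point energy at B3LYP-D3(BJ)/def2-SVP in the gas phase moves the barrier, counted from the reactant at its lowest located minimum, by 1.0 kcal/mol: the two values count as about the same. The second rung brings a barrier of 28.1 kcal/mol above the reactant at its lowest located minimum, in enthalpy at ωB97M-V/def2-TZVP//B3LYP-D3(BJ)/def2-SVP in the gas phase. Likewise, going from electronic energy to enthalpy at B3LYP-D3(BJ)/def2-SVP in the gas phase moves the barrier, counted from the reactant at its lowest located minimum, by 0.5 kcal/mol: the two values count as about the same.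

The free energy of activation is the difference in Gibbs free energy between the saddle point and the starting minimum, the quantity that enters the rate of a reaction. For this step the calculation arrives at a barrier of 33.3 kcal/mol above the reactant at its lowest located minimum, in free energy (harmonic, 1 atm) at ωB97M-V/def2-TZVP//B3LYP-D3(BJ)/def2-SVP in the gas phase. At the geometry level, going from electronic energy to free energy (harmonic, 1 atm) at B3LYP-D3(BJ)/def2-SVP in the gas phase raises the barrier, counted from the reactant at its lowest located minimum, by 4.7 kcal/mol. The treatment of the low modes is the next choice, and it yields a barrier of 31.9 kcal/mol above the reactant at its lowest located minimum, in free energy (low modes after Grimme, 1 atm) at ωB97M-V/def2-TZVP//B3LYP-D3(BJ)/def2-SVP in the gas phase. Seen from the geometry level, going from electronic energy to free energy (low modes after Grimme, 1 atm) at B3LYP-D3(BJ)/def2-SVP in the gas phase raises the barrier, counted from the reactant at its lowest located minimum, by 3.3 kcal/mol. The standard state is the last choice on the ladder. The harmonic treatment then stands at a barrier of 33.3 kcal/mol above the reactant at its lowest located minimum, in free energy (harmonic, 1 M) at ωB97M-V/def2-TZVP//B3LYP-D3(BJ)/def2-SVP in the gas phase. The treatment after Grimme stands at a barrier of 31.9 kcal/mol above the reactant at its lowest located minimum, in free energy (low modes after Grimme, 1 M) at ωB97M-V/def2-TZVP//B3LYP-D3(BJ)/def2-SVP in the gas phase.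

Where does the count begin? Every barrier so far has the zero named at the outset. A second starting point is the end of the path itself, which gives a barrier of 25.7 kcal/mol above the minimum at the reactant end of the path, in electronic energy at ωB97M-V/def2-TZVP//B3LYP-D3(BJ)/def2-SVP in the gas phase.

Where does the step lead? The path has a reaction energy that comes to -30.8 kcal/mol between the minima at the two ends of the path, in electronic energy at B3LYP-D3(BJ)/def2-SVP in the gas phase. It closes with a reaction energy that comes to -35.0 kcal/mol between the minima at the two ends of the path, in electronic energy at ωB97M-V/def2-TZVP//B3LYP-D3(BJ)/def2-SVP in the gas phase.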